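Begin with `[cH:6]1[c:9]([c:1]([NH2:3])n[nH]1)-[c:7]1[c:5](ccc([cH:2]1)Cl)[O:10]c1c(cc(c(F)c1)S(=O)(Nc1snc(C)n1)=O)Cl`, compound P. Start at the methyl group on the thiadiazole ring and walk inward: that ring carries a sulfonamide nitrogen, and the sulfonyl sulfur sits on a benzene ring bearing chlorine and fluorine. From that ring an ether oxygen, O10, leads to C5 of a second benzene ring, which also holds a chlorine on the carbon beside C2. C7, bonded to both C5 and C2, links this ring to C9 of a pyrazole, and C7-C9 is the moving part. Next take `c1cc(N(C)C)cc2c1[cH:15][c:11](-[c:17]1[cH:12]ccc[c:13]1[Br:21])[c:20]([NH2:14])n2`, compound Q. From the dimethylamino group, cross the fused benzene ring of the quinoline to its pyridine ring, where C11 sits between C20 and C15. C11 holds C17 of a bromophenyl ring, and C17-C11 is the moving part. The energies and coordinates were produced by a neural network potential, OrbMol v2. Both axes join a benzene ring to a nitrogen-containing aromatic ring, and both rings turn about a single bond between ring carbons. Each shows a biaryl-type turn through the plane. What differs at the axis is the benzene neighbour, an ether oxygen in compound P against a bromine in compound Q, and the ring across, a pyrazole against the pyridine ring of a quinoline. These molecules differ in more than the groups beside the axis. The first task is to name the neighbours of the axis in compound P. Around C7-C9 of compound P, C2 bears a hydrogen, C5 bears an ether oxygen, C6 bears a hydrogen and C1 bears an amino group. Going through the plane brings C5 of compound P past C6 and C2 past C1. The angles at the saddle come next. In the form it leaves the twist about C7-C9 of compound P is about 55°, at the saddle point 5°, in the form it reaches about 45°, and the torsion C5-C7-C9-C1 of compound P is 172° in the transition structure. The contacts follow. Where C5 of compound P passes C6, the nearest approach is O10···H6 at 2.38 Å; where C2 of compound P passes C1, H2···H3 closes to 2.04 Å in the transition structure. The bond and the angle at the axis complete the geometry. C7-C9 of compound P keeps the value 1.47 Å from start to end. The angle C5-C7-C9 of compound P goes from 122° in the form it leaves to 124° at the transition state and to 124° in the form it reaches. Energy comes last. Values are gas-phase electronic energy, counted from the first minimum. The turn costs a 3.6 kcal/mol barrier for compound P. Each barrier comes from one starting conformer only. Counted from the start, the final form of compound P is 1.3 kcal/mol higher, which leaves a barrier of 2.3 kcal/mol for the way back of compound P. The potential was trained to match ωB97M-V/def2-TZVPD. Compound Q is read in the same order. Next to the axis of compound Q, C20 bears an amino group, C15 bears a hydrogen, C13 bears a bromine and C12 bears a hydrogen. Going through the plane brings C13 of compound Q past C15 and C12 past C20. The twist about C17-C11 of compound Q reads 6° in the transition state, against about 70° in the form it leaves and about 80° in the form it reaches, and the dihedral angle C13-C17-C11-C20 of compound Q measures 174° in the transition state. Where C13 of compound Q passes C15, the nearest approach is Br21···H15 at 2.35 Å; where C12 of compound Q passes C20, H12···H14 closes to 1.84 Å at the saddle point. The angle C13-C17-C11 of compound Q moves from 123° through 127° in the transition state to 123°. C20-N14 of compound Q turns as well on the way. The passage takes a barrier of 17.9 kcal/mol for compound Q. Each molecule has one computed transition state here, and others may exist. The end minus the start of compound Q comes to 0.0 kcal/mol, and the two count as level. Setting the two barriers side by side gives the answer. Compound Q has the higher barrier, 14.3 kcal/mol above that of compound P.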